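Notes to self on a pair of ring closures that differ in one group. What can be read off the drawings: in `C[C:1](C)=[C:2](O)/[N:6]=[C:3](\C)N` the chain runs C1, C2, N6, C3, with a double bond between C1 and C2 and another between N6 and C3. C1 carries two methyl groups. C3 carries a methyl group and an amino group. C2 carries a hydroxy group. The second reactant, `C[C:1](C)=[CH:2]/[N:6]=[C:3](\C)N`, has a hydrogen on C2 and is the same everywhere else. Written out, the hydroxy case is `C[C:1](C)=[C:2](O)/[N:6]=[C:3](\C)N>>C[C:1]1(C)[C:2](O)=[N:6][C:3]1(C)N`.

Between reactant and product C3-C1 forms, and that makes a four-membered ring in the product. In the drawings C2-C1 drops to a single bond, C2-N6 rises to a double bond and C3-N6 drops to a single bond. The varied group sits on C2, an inner atom of the chain. C2 takes no part in the new bond, but two of the bonds that change their order meet at it.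

What would one expect from the structures alone? The forecaster reasoned that the oxygen lone pair would feed only weakly into the carbon-carbon double bond of the reactant. It reasoned that the same lone pair would pair much better with the carbon-nitrogen double bond of the product, so the hydroxy group should help the product side more than the reactant side. The forecaster thought the transition state would share in that help through its partial double-bond character between C2 and N6. The hydroxy member was therefore expected to have the lower barrier. The forecaster judged that a group on an inner atom instead of a chain terminus should give a real but moderate gap.

Conventions before any energy: the level is B3LYP-D3/TZVP in the gas phase and the energies are given in electronic energy, unless something else is named; a barrier is counted from the reactant as the data set optimised it on its own. The energies are the RGD1 data set's own, at B3LYP-D3/TZVP; the set assigned each saddle point to its reaction with a trained classifier and reports no path followed from any of them at a DFT level; bond orders and charges are ours, at B3LYP-D3(BJ)/def2-SVP on the data set's geometries.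

On which member comes out where, the blind forecast that the hydroxy member would have the lower barrier holds: the barrier in electronic energy at B3LYP-D3/TZVP in the gas phase (above the reactant as the data set optimised it on its own) for the hydrogen member, 46.2 kcal/mol, is higher than that for the hydroxy member, 34.8 kcal/mol. For the difference itself, the barrier in electronic energy at B3LYP-D3/TZVP in the gas phase (above the reactant as the data set optimised it on its own) of the hydroxy member lies 11.4 kcal/mol below that of the hydrogen member. The blind forecast of 3.0 kcal/mol for the gap by which the hydroxy member would lie below the other, both barriers taken in electronic energy at B3LYP-D3/TZVP in the gas phase (above the reactant as the data set optimised it on its own), came out 8.4 kcal/mol too small.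

Now the two saddle points, side by side. The reacting atoms form a ring of four atoms in each. The bond to ask about is the new one, and the optimised geometries say that C3-C1 at the transition state of the hydroxy member, 2.20 Å, is longer than that bond at the transition state of the hydrogen member, 2.14 Å. As to position, the transition state is central in both members.

That leaves the product side of each step, where the hydroxy group stands on the carbon of the new double bond to N6: the reaction energy in electronic energy at B3LYP-D3/TZVP in the gas phase (between the molecules of the two sides, each as the data set optimised it on its own) for the hydrogen member, 23.2 kcal/mol, is higher than that for the hydroxy member, 11.2 kcal/mol.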